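Take the reaction as drawn, `N#Cc1ccc([C:2]([O:4][CH2:5][CH:1]=[CH2:9])=[NH:3])cc1>>N#Cc1ccc([C:2](=[O:4])[NH:3][CH2:9][CH:1]=[CH2:5])cc1`, and read off what sits on the reacting atoms. As drawn, from left to right, this step is a [3,3]-sigmatropic rearrangement of an allylic imidate to an amide (the Overman type). What do you find on the left side? C2 carries the aromatic ring, with the cyano group para to C2 on that ring, and C2 also has a double bond to N3 and a single bond to O4. N3 bears one hydrogen. O4 links C2 to the allyl chain, whose methylene carbon C5 is joined to C1. C1 bears one hydrogen and is double-bonded to the terminal methylene carbon C9. You will see only hydrogen as a substituent on C5, C1 and C9. And the right side? It is the amide, with O4 double-bonded to C2 and the allyl chain now on N3 through C9. Which bonds change? N3-C9 forms and O4-C5 breaks. C2-O4 rises to a double bond, and N3-C2 drops to a single bond. Along the chain, C5-C1 rises to a double bond and C1-C9 drops to a single bond, and C5 is now the terminal methylene carbon. The zero of every barrier is the reactant at its lowest located minimum; the structures are the gas-phase ones throughout, and a solvent model is laid on them in single-point calculations; barriers are told in electronic energy, at B3LYP-D3(BJ)/def2-SVP. This step's barrier is 32.4 kcal/mol in the gas phase and 32.1 kcal/mol in a conductor-like polarizable continuum model of toluene: the change of medium shifts the barrier by -0.3 kcal/mol. Among the steps counted for the class, 395 in all, the median shift of the barrier is -1.0 kcal/mol; eight of ten lie between -1.7 kcal/mol and -0.2 kcal/mol; this step is one of the counted; it lies within that span. Should a further step of the class come up, to get the barrier in the conductor-like model of toluene, take 1.0 kcal/mol off the one in the gas phase, plus or minus 0.8 kcal/mol, the span's greatest distance from the median; no error of a continuum model is in that margin, only the spread of the shift; more than half of the median shift is margin here (0.8 kcal/mol of 1.0 kcal/mol): the direction carries to a further step, the size much less so. Carried out on this step, the rule gives 32.4 kcal/mol less 1.0 kcal/mol, that is 31.4 kcal/mol; computed in the conductor-like model of toluene, the barrier is 32.1 kcal/mol; the two lie 0.7 kcal/mol apart, inside the margin; without the 1.0 kcal/mol of the rule the gap is 0.3 kcal/mol, the smaller of the two: here the 1.0 kcal/mol takes the estimate further off.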